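How does this four-membered ring come open, and what should I watch along the way?

Let us begin with the drawing: `CO[C:8]1=[C:6](OC)[C@@H:1](COC(C)=O)[C:9]1=O>>CO[C:8](/[C:6](OC)=[CH:1]\COC(C)=O)=[C:9]=O`. On the left the ring holds four carbons: C8, C6, C1 and C9. C8 and C6 are joined by the ring double bond, and each of them carries a methoxy group. C1 is the one saturated ring carbon; it bears a hydrogen and a methylene group that leads on to an acetate ester. C9 is the carbonyl carbon, and in the ring it is bonded to both C1 and C8.

Now go through the right side atom by atom. C9 keeps its oxygen but has lost its bond to C1, so the ring is gone. C9 and C8 are now joined by a double bond, and C9 carries two double bonds, one to oxygen and one to C8. C6 and C1 are joined by a double bond as well. The methoxy groups stay on C8 and C6, and the ester side chain stays on C1.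

So you can list the changes yourself. C9-C1 breaks, and it is the one bond that breaks; none forms as drawn. C9-C8 rises to a double bond, C6-C1 rises to a double bond, and C8-C6 drops to a single bond.

As drawn, from left to right, this step is an electrocyclic ring opening of a cyclobutenone to a vinylketene.

What would one expect from the structures alone? The forecaster reasoned that the two methoxy groups would help the ring double bond shift and so ease the opening. It expected a barrier somewhat below that of the unsubstituted ring. The forecaster thought the two ends of the step would lie close in energy. The forecaster inferred a transition state near the middle of the path, since the energy change should be small. The forecaster pictured one continuous process with no intermediate and no plateau, and it expected a path in one stage.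

Now let us walk along the path itself. Two conventions come before any energy. What follows is electronic energy at B3LYP-D3(BJ)/def2-SVP in the gas phase wherever nothing else is named, with each barrier counted from the minimum at the reactant end of the path. Alongside that, the bond orders are of Wiberg's kind, in the IAO basis.

The thing to keep your eye on is the bond that breaks, the link between the carbonyl carbon and the saturated ring carbon. Each point we visit gives its place on the path, its energy, and the length and bond order of that link.

Start with C9-C1 in the intact ring: at 2% of the stretch of the path in which the bonds change the electronic energy at B3LYP-D3(BJ)/def2-SVP in the gas phase is 11.3 kcal/mol above the minimum at the reactant end of the path, with C9-C1 at 1.61 Å (bond order 0.84).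

Where along this stretch does the transition state lie? The transition state lies at 63% of the stretch of the path in which the bonds change.

And how high is it? The climb to that saddle point is a barrier in electronic energy above the minimum at the reactant end of the path at B3LYP-D3(BJ)/def2-SVP in the gas phase that comes to 26.2 kcal/mol. Beside it stands a barrier in electronic energy above the minimum at the reactant end of the path at ωB97M-V/def2-TZVP//B3LYP-D3(BJ)/def2-SVP in the gas phase that comes to 29.4 kcal/mol.

On the height of that climb, the blind forecast of 28.0 kcal/mol for the barrier in electronic energy above the minimum at the reactant end of the path at B3LYP-D3(BJ)/def2-SVP in the gas phase came out 1.8 kcal/mol too high, which counts as a hit. Now the place of the saddle point: the blind forecast that the transition state would be central does not hold: judged by how far the bond changes have come, the transition state is late. The forecast that the path would run in one stage holds: the path runs in one stage.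

Then look at the same bond once more: at 99% of the stretch of the path in which the bonds change the electronic energy at B3LYP-D3(BJ)/def2-SVP in the gas phase is 21.8 kcal/mol above the minimum at the reactant end of the path, with C9-C1 at 2.72 Å (bond order 0.10).

The point at 99% of that stretch is not the path's end: its energy stands 6.4 kcal/mol above the minimum at the product end of the path. The calculation finds a 15.4 kcal/mol reaction energy in electronic energy between the minima at the two ends of the path at B3LYP-D3(BJ)/def2-SVP in the gas phase. At this level the step is more uphill than the forecaster expected when it put the two ends close in energy.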